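Let us stand at the board and read the drawn step atom by atom: `CC[C:4]#[N+:2][CH2-:6].C1COC([C:7]#[N:1])O1>>CC[C:4]1=[N:2][CH2:6][N:1]=[C:7]1C1OCCO1`. Partner A is `[CH2-:6][N+:2]#[C:4]CC`, which bears N2, C4 and C6, and partner B is `[N:1]#[C:7]C1OCCO1`, which bears N1 and C7. On partner A, C4 carries an ethyl group and is triply bonded to N2, which bears the formal plus charge. C6 is a methylene end with the formal minus charge. On partner B, C7 carries a ring and is triply bonded to N1. That ring is five-membered, and two oxygen atoms flank the carbon through which it is attached.

As drawn, from left to right, this step is a 1,3-dipolar cycloaddition of a nitrile ylide to a nitrile.

Two bonds form, C4-C7 and C6-N1. C7-N1 drops to a double bond, and so does C4-N2. The product, `CCC1=NCN=C1C1OCCO1`, keeps the ethyl group and the oxygen ring as substituents on a new five-membered ring. This leaves us with some open questions. How far apart are the reacting atoms at the saddle point? How far has each new bond come there? Which way do electrons move, and what does it cost to bend each partner into shape?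

We begin with the geometry. The optimised saddle point has 2.18 Å for C4-C7 and 2.57 Å for C6-N1 at the transition state, and it carries a single imaginary frequency of 235i cm-1. Now for the progress of the bonds. Charges are IAO charges and bond orders are Wiberg bond orders in the IAO basis, at B3LYP-D3(BJ)/def2-SVP. C4-C7 has covered 28% of the way to its product bond order at the transition state, and C6-N1 has covered 17% of the way to its product bond order. On average the two forming bonds stand at 22% of their change in bond order, and the transition state is early. Beside the forming bonds stand a bond order of 2.61 for C7-N1 at the transition state and a bond order of 1.55 for C6-N2. The path has a single stage.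

Next we turn to the electrons, and we start with the frontier orbitals. Between the two partners, the gap from the HOMO of partner B to the LUMO of partner A at B3LYP-D3(BJ)/def2-SVP, 8.0 eV, is larger than the gap from the HOMO of partner A to the LUMO of partner B at B3LYP-D3(BJ)/def2-SVP, 5.5 eV. Then comes the charge itself: partner A has given up 0.21 e of charge at the transition state, and partner B has taken up 0.21 e of charge at the transition state. At the methylene end we set C6 with a charge of -0.28 e at the reactant end of the path beside C6 with a charge of -0.18 e at the transition state. At the nitrogen of partner B we set N1 with a charge of -0.22 e at the reactant end of the path beside N1 with a charge of -0.32 e at the transition state.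

Now we can talk about energy. Energies are given in electronic energy at M06-2X/def2-TZVP//B3LYP-D3(BJ)/def2-SVP in the gas phase, unless something else is named, and a barrier is counted from the complex of the two partners. What does the bending cost each partner? In the calculation, the electronic distortion energy of partner B at B3LYP-D3(BJ)/def2-SVP in the gas phase, 7.3 kcal/mol, is smaller than that of partner A, 9.4 kcal/mol. The two bent partners then meet with an electronic interaction energy of -17.3 kcal/mol between the two distorted partners at the transition state at B3LYP-D3(BJ)/def2-SVP in the gas phase.

How high is the step? The calculation puts it at a barrier in electronic energy above the complex of the two partners at M06-2X/def2-TZVP//B3LYP-D3(BJ)/def2-SVP in the gas phase that comes to 8.8 kcal/mol. And where does the step end? Last on the board comes a reaction energy in electronic energy between the minima at the two ends of the path at M06-2X/def2-TZVP//B3LYP-D3(BJ)/def2-SVP in the gas phase that comes to -60.0 kcal/mol.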